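The alkene `COC(=O)O[CH:4]=[C:2](C)C` carries a carbonate oxygen and one hydrogen on C4, and two methyl groups on C2. Its partner `[CH:6]#[N+:1][CH2-:5]` is a short chain of three heavy atoms. C6 carries one hydrogen and is triple-bonded to N1, which bears the positive charge, and C5 is a methylene end that bears the negative charge. The reaction as drawn is `[CH:6]#[N+:1][CH2-:5].COC(=O)O[CH:4]=[C:2](C)C>>COC(=O)O[C@H:4]1[CH2:5][N:1]=[CH:6][C:2]1(C)C`. Two bonds form, C6-C2 and C5-C4, and C2-C4 drops to a single bond. The product `COC(=O)O[C@H]1CN=CC1(C)C` holds a five-membered ring with a carbon-nitrogen double bond, and that ring carries the carbonate oxygen and the two methyl groups.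

The step drawn here, read from left to right, is a 1,3-dipolar cycloaddition of a nitrile ylide to an alkene.

The forecaster reasoned that this nitrile ylide was high in energy and that its frontier gap was small. The forecaster expected C2 to raise the barrier because it would become quaternary. The carbonate oxygen on C4 should give only a small stabilisation. For the overall energy, the forecaster reasoned that the step would trade two pi bonds for two carbon-carbon sigma bonds. The forecaster thought a five-membered ring would cost little. It expected the new quaternary centre to give back part of the energy released.

One saddle point carries several barrier values, one for each kind of energy. Throughout, unless something else is named, barriers are counted from the separated molecules and given in electronic energy, in the gas phase, at ωB97M-V/def2-TZVP//B3LYP-D3(BJ)/def2-SVP. The calculation starts from a 10.7 kcal/mol barrier in electronic energy above the separated molecules at ωB97M-V/def2-TZVP//B3LYP-D3(BJ)/def2-SVP in the gas phase. The blind forecast of 11.0 kcal/mol for the barrier in electronic energy above the separated molecules at ωB97M-V/def2-TZVP//B3LYP-D3(BJ)/def2-SVP in the gas phase came out 0.3 kcal/mol too high, which counts as a hit.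

Zero-point energy is the vibrational energy that a molecule keeps even at absolute zero. With that term included, the saddle point stands at a 12.0 kcal/mol barrier in electronic energy with zero-point energy above the separated molecules at ωB97M-V/def2-TZVP//B3LYP-D3(BJ)/def2-SVP in the gas phase. Enthalpy comes next, with an 11.3 kcal/mol barrier in enthalpy above the separated molecules at ωB97M-V/def2-TZVP//B3LYP-D3(BJ)/def2-SVP in the gas phase. The step to free energy brings a 24.3 kcal/mol barrier in free energy (harmonic, 1 atm) above the separated molecules at ωB97M-V/def2-TZVP//B3LYP-D3(BJ)/def2-SVP in the gas phase. Treating the low modes differently yields a 24.5 kcal/mol barrier in free energy (low modes after Grimme, 1 atm) above the separated molecules at ωB97M-V/def2-TZVP//B3LYP-D3(BJ)/def2-SVP in the gas phase. A change of standard state leads to a 22.4 kcal/mol barrier in free energy (harmonic, 1 M) above the separated molecules at ωB97M-V/def2-TZVP//B3LYP-D3(BJ)/def2-SVP in the gas phase. The same change, applied to the treatment after Grimme, leads to a 22.6 kcal/mol barrier in free energy (low modes after Grimme, 1 M) above the separated molecules at ωB97M-V/def2-TZVP//B3LYP-D3(BJ)/def2-SVP in the gas phase.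

The step has a reaction energy that comes to -70.6 kcal/mol in electronic energy between the minima at the two ends of the path at ωB97M-V/def2-TZVP//B3LYP-D3(BJ)/def2-SVP in the gas phase. The same path has a reaction energy that comes to -61.3 kcal/mol in electronic energy between the minima at the two ends of the path at B3LYP-D3(BJ)/def2-SVP in the gas phase. The two sides have a reaction energy that comes to -75.8 kcal/mol in electronic energy between the separate, relaxed molecules of the two sides at ωB97M-V/def2-TZVP//B3LYP-D3(BJ)/def2-SVP in the gas phase. The blind forecast of -62.0 kcal/mol for the reaction energy in electronic energy between the separate, relaxed molecules of the two sides at ωB97M-V/def2-TZVP//B3LYP-D3(BJ)/def2-SVP in the gas phase came out 13.8 kcal/mol too high.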